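`Br[c:9]1o[cH:7][cH:4][cH:3]1.C1CC1[CH:6]=[O:2]`

Bromine sits on C9 of the furan `Br[c:9]1o[cH:7][cH:4][cH:3]1`, and C9 is bonded to the ring oxygen and to C3. At the other end of the diene, C7 carries one hydrogen and is bonded to the same ring oxygen and to C4. In the aldehyde `C1CC1[CH:6]=[O:2]`, C6 carries one hydrogen and a cyclopropyl group, and O2 is bonded to C6 alone. The reaction as drawn is `Br[c:9]1o[cH:7][cH:4][cH:3]1.C1CC1[CH:6]=[O:2]>>Br[C@:9]12O[C@H:7]([CH:4]=[CH:3]1)[O:2][C@H:6]2C1CC1`. As drawn, from left to right, this step is a hetero-Diels-Alder reaction of a diene with a heterodienophile.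

The diene consists of the four ring carbons C9, C3, C4 and C7, drawn with double bonds at C9-C3 and C4-C7 and a single bond at C3-C4. The heterodienophile is the carbon-oxygen double bond C6-O2. Two bonds form: C9-C6 joins the bromine-bearing ring carbon to the aldehyde carbon, and C7-O2 joins the hydrogen-bearing ring carbon to the aldehyde oxygen. C9-C3 drops to a single bond, C4-C7 drops to a single bond, and C6-O2 drops to a single bond. C3-C4 rises to a double bond.

The product `Br[C@:9]12[CH:3]=[CH:4][C@H:7]([O:2][C@H:6]1C1CC1)O2` contains a new six-membered ring of C9, C3, C4, C7, O2 and C6, and the former furan oxygen bridges C9 and C7 across it. C9 now bears bromine, the bridging oxygen, C3 and C6. C7 bears hydrogen, the bridging oxygen, C4 and O2. C6 bears hydrogen, the cyclopropyl group, O2 and C9. As drawn, C9, C7 and C6 are stereocentres.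

Gas phase, electronic energies, barriers from the separated molecules; the geometries come from B3LYP-D3(BJ)/def2-SVP. The transition state computed for this step is the exo one; the endo one lies lower in energy. At B3LYP-D3(BJ)/def2-SVP this step's barrier is 27.1 kcal/mol, at B3LYP-D3(BJ)/def2-TZVP 30.2 kcal/mol: a move by +3.1 kcal/mol. Of its class 638 steps are computed alike: for them that move has a median of +3.9 kcal/mol, and eight of ten lie between +3.0 kcal/mol and +4.9 kcal/mol: this step lies inside that span. Add the class's median to a barrier at B3LYP-D3(BJ)/def2-SVP: in eight of ten or more of these steps the sum lay within 1.0 kcal/mol of the barrier at B3LYP-D3(BJ)/def2-TZVP; on a next step of the class allow for as much. Tried on this step: 31.0 kcal/mol expected, 30.2 kcal/mol found at B3LYP-D3(BJ)/def2-TZVP: off by 0.8 kcal/mol, inside the allowance.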